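Let's read this reaction as drawn: `[n:6]1c2c(ccn2-c2cc(ccc2)OC)c(nc1)N/N=C/c1ccncc1.[CH3:5][Br:9]>>COc1cc(-n2c3c(cc2)c(N/N=C/c2ccncc2)nc[n+:6]3[CH3:5])ccc1.[Br-:9]`. What sits around the reacting atoms? N6 is a ring nitrogen with two carbon neighbours. One is a ring carbon bearing a single hydrogen. The other is a ring-fusion carbon, which also carries the nitrogen with the methoxyphenyl group. A hydrazone chain ending in a pyridine ring stands on another carbon of the ring that holds N6. C5 carries three hydrogens and Br9. In the product, N6 bears C5 and a formal positive charge, and Br9 is a bromide anion. The bond N6-C5 forms and the bond C5-Br9 breaks. What happens here is a substitution of halide by a pyridine-type nitrogen.

How high is the barrier of this step, and how many correct numbers can you quote for one saddle point? For this case, the scale is gas-phase electronic energy, from the isolated molecules, unless noted. The source of the coordinates and energies is a neural network potential, OrbMol v2. What is your reference number? This step has a 24.2 kcal/mol barrier above the isolated molecules, in electronic energy. A single initial conformer lies behind the barrier.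

Now change the kind of energy. What does the treatment of low modes after Grimme mean? Each vibration's entropy lies between that of a harmonic oscillator and that of a free rotor, the softer vibrations sitting closer to the rotor, while zero-point energy and enthalpy stay harmonic. What does free energy do to your number? Free energy (low modes treated after Grimme, 298 K, 1 atm) in place of electronic energy lifts the barrier counted from the separate molecules by 12.7 kcal/mol. You can now quote a 36.9 kcal/mol barrier above the separate molecules, in free energy.

And if you change the zero? The same saddle point carries a 30.8 kcal/mol barrier above the complex of the two partners, in electronic energy. Counting from the complex of both partners instead of the isolated molecules puts 6.6 kcal/mol on the electronic barrier. The free-energy counterpart is a 31.8 kcal/mol barrier above the complex of both partners, in free energy. The potential approximates ωB97M-V in def2-TZVPD.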